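Take the bonds that have to change in `C[S:7]C(F)(F)F.CC(C)[C:5](=[O:1])[O:6][OH:4]>>C[S@@:7](C(F)(F)F)=[O:4].CC(C)[C:5]([OH:1])=[O:6]`. S7-O4 forms and H4-O1 forms, while O4-H4 and O4-O6 break. As drawn, from left to right, this step is an oxidation of a sulfide or thiophene at sulfur by a peracid. Now read the drawing with me. On the left, S7 carries a methyl group and a trifluoromethyl group, and C5 carries an isopropyl group. O4 parts from O6 and ends on S7, and H4 moves from O4 over to O1. Meanwhile O6-C5 rises to a double bond and C5-O1 drops to a single bond.

How high is the saddle point between these two sides? And when someone asks you for the barrier, which number do you quote? Does the kind of energy move it, and in which direction?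

Before any height, fix the convention: what follows is electronic energy at ωB97M-V/def2-TZVP on geometries from B3LYP-D3(BJ)/def2-SVP in the gas phase wherever nothing else is named, with each barrier counted from the separated molecules. On that footing, this step has a barrier of 23.2 kcal/mol in electronic energy above the separated molecules at ωB97M-V/def2-TZVP//B3LYP-D3(BJ)/def2-SVP in the gas phase.

What comes next? Zero-point energy is the vibrational energy that a molecule keeps even in its lowest vibrational state. Put it in, and you have a barrier of 22.6 kcal/mol in electronic energy with zero-point energy above the separated molecules at ωB97M-V/def2-TZVP//B3LYP-D3(BJ)/def2-SVP in the gas phase.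

And enthalpy? Here the calculation has a barrier of 22.6 kcal/mol in enthalpy above the separated molecules at ωB97M-V/def2-TZVP//B3LYP-D3(BJ)/def2-SVP in the gas phase.

Now turn to free energy, and you meet a barrier of 33.6 kcal/mol in free energy (harmonic, 1 atm) above the separated molecules at ωB97M-V/def2-TZVP//B3LYP-D3(BJ)/def2-SVP in the gas phase. Going from electronic energy to free energy (harmonic, 1 atm) at B3LYP-D3(BJ)/def2-SVP in the gas phase raises the barrier, counted from the separated molecules, by 10.4 kcal/mol.

Does the treatment of the low modes matter? Look at what that treatment gives: a barrier of 35.4 kcal/mol in free energy (low modes after Grimme, 1 atm) above the separated molecules at ωB97M-V/def2-TZVP//B3LYP-D3(BJ)/def2-SVP in the gas phase. Going from electronic energy to free energy (low modes after Grimme, 1 atm) at B3LYP-D3(BJ)/def2-SVP in the gas phase raises the barrier, counted from the separated molecules, by 12.2 kcal/mol.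

One choice remains, the standard state. With harmonic modes, you find a barrier of 31.7 kcal/mol in free energy (harmonic, 1 M) above the separated molecules at ωB97M-V/def2-TZVP//B3LYP-D3(BJ)/def2-SVP in the gas phase. With the low modes after Grimme, you find a barrier of 33.5 kcal/mol in free energy (low modes after Grimme, 1 M) above the separated molecules at ωB97M-V/def2-TZVP//B3LYP-D3(BJ)/def2-SVP in the gas phase. Going from electronic energy to free energy (low modes after Grimme, 1 M) at B3LYP-D3(BJ)/def2-SVP in the gas phase raises the barrier, counted from the separated molecules, by 10.3 kcal/mol.

So where does the step lead? The path has a -42.4 kcal/mol reaction energy in electronic energy between the minima at the two ends of the path at ωB97M-V/def2-TZVP//B3LYP-D3(BJ)/def2-SVP in the gas phase. The geometry calculation has a -33.0 kcal/mol reaction energy in electronic energy between the minima at the two ends of the path at B3LYP-D3(BJ)/def2-SVP in the gas phase.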